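`N[c:2]1[n:9][n:3][nH][c:1]1N`

One bond has to be made: C1-N3 forms. As drawn, nothing breaks. In the reactant `N[c:2]1[n:9][n:3][nH][c:1]1N` the atoms C1, C2, N9 and N3, with the ring nitrogen that carries a hydrogen, make up a five-membered ring, and each of the two ring carbons bears an amino group. C1 and N3 are both bonded to that ring nitrogen and have no bond to each other.

What does the new bond do to the skeleton? In the product `N[C:2]1=[N:9][N:3]2N[C:1]21N` C1, N3 and the ring nitrogen with its hydrogen make a three-membered ring, and C1, C2, N9 and N3 make a four-membered ring. The two rings share the new bond. C1 now has four single bonds, and the one double bond left in the drawing lies between C2 and N9.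

What does the passage look like at its top? At the saddle point the reacting atoms C1 and N3 form a ring of three atoms with the bridging nitrogen. The saddle point and the minima on both sides of it were optimised at B3LYP-D3(BJ)/def2-SVP, and every other level named below is a single point on those structures.

How high is the climb, and where does the path end? On conventions, what follows is electronic energy at B3LYP-D3(BJ)/def2-SVP in the gas phase wherever nothing else is named, with each barrier counted from the minimum at the reactant end of the path. For the step, the calculation gives a 92.4 kcal/mol barrier in electronic energy above the minimum at the reactant end of the path at B3LYP-D3(BJ)/def2-SVP in the gas phase. For the bicyclic product against the reactant it gives a reaction energy of 71.1 kcal/mol in electronic energy between the minima at the two ends of the path at B3LYP-D3(BJ)/def2-SVP in the gas phase.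

How much do these two numbers move when the level changes? The same functional and basis set can be taken with the D3(BJ) term left out. The calculation then gives a 92.1 kcal/mol barrier in electronic energy above the minimum at the reactant end of the path at B3LYP/def2-SVP//B3LYP-D3(BJ)/def2-SVP in the gas phase, along with a reaction energy of 70.6 kcal/mol in electronic energy between the minima at the two ends of the path at B3LYP/def2-SVP//B3LYP-D3(BJ)/def2-SVP in the gas phase. Against the geometry's own level, going from B3LYP-D3(BJ)/def2-SVP to B3LYP/def2-SVP//B3LYP-D3(BJ)/def2-SVP, in electronic energy in the gas phase, moves the barrier, counted from the minimum at the reactant end of the path, by 0.3 kcal/mol, which counts as about the same.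

What does another functional with another basis set give? Here the calculation finds a 91.5 kcal/mol barrier in electronic energy above the minimum at the reactant end of the path at M06-2X/def2-TZVP//B3LYP-D3(BJ)/def2-SVP in the gas phase. The two ends of the path are separated by a reaction energy of 65.5 kcal/mol in electronic energy between the minima at the two ends of the path at M06-2X/def2-TZVP//B3LYP-D3(BJ)/def2-SVP in the gas phase. For the climb, going from B3LYP-D3(BJ)/def2-SVP to M06-2X/def2-TZVP//B3LYP-D3(BJ)/def2-SVP, in electronic energy in the gas phase, moves the barrier, counted from the minimum at the reactant end of the path, by 0.9 kcal/mol, which counts as about the same.

And the remaining functional, with that same basis set? The calculation gives an 89.2 kcal/mol barrier in electronic energy above the minimum at the reactant end of the path at ωB97M-V/def2-TZVP//B3LYP-D3(BJ)/def2-SVP in the gas phase, and for the product end a reaction energy of 64.2 kcal/mol in electronic energy between the minima at the two ends of the path at ωB97M-V/def2-TZVP//B3LYP-D3(BJ)/def2-SVP in the gas phase. Set against the level of the optimisation, going from B3LYP-D3(BJ)/def2-SVP to ωB97M-V/def2-TZVP//B3LYP-D3(BJ)/def2-SVP, in electronic energy in the gas phase, lowers the barrier, counted from the minimum at the reactant end of the path, by 3.2 kcal/mol.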